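Bonds to make and break, as drawn in `c1coc([N:1]=[C:7]=[N:5]c2ncco2)n1.[O:6]=[CH:4][OH:2]>>c1coc([NH:1]/[C:7](=[N:5]/c2ncco2)[O:6][CH:4]=[O:2])n1`: N1-H2 and C7-O6 form, and O2-H2 breaks. As drawn, from left to right, this step is an addition of a carboxylic acid to a carbodiimide over a ring of six, giving the O-acylisourea.

Left side, two molecules. The carbodiimide `c1coc([N:1]=[C:7]=[N:5]c2ncco2)n1` has C7 at its centre, doubly bonded to N1 and to N5, with no hydrogen on it. N1 and N5 each carry an oxazole ring, a ring of five with one oxygen and one nitrogen, attached through the ring carbon that stands between those two ring heteroatoms. With identical groups on them, N1 and N5 are alike in this molecule. The partner is formic acid `[O:6]=[CH:4][OH:2]`: C4 bears its own hydrogen, O6 is the carbonyl oxygen, O2 the hydroxyl oxygen, and H2 the acidic hydrogen on O2.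

Right side, one molecule, `c1coc([NH:1]/[C:7](=[N:5]/c2ncco2)[O:6][CH:4]=[O:2])n1`. H2 passes from O2 to N1, and N1-C7 drops to a single bond. N1 now carries the former H2, its oxazole ring and C7, all through single bonds. C7 bears N1, O6 and a double bond to N5, whose other neighbour is its oxazole ring; the two nitrogens now differ, one with a hydrogen and one without. Note which acid oxygen ends up where: O6, the old carbonyl oxygen, is the one attached to C7, and O6-C4 drops to a single bond. C4-O2 rises to a double bond, making O2 the new carbonyl oxygen of the formyl group on O6.

Both levels are run on one set of geometries, from B3LYP-D3(BJ)/def2-SVP; by reaction energy is meant the difference between the separate, relaxed molecules of the two sides; the comparison is of electronic energies in the gas phase. From B3LYP-D3(BJ)/def2-SVP to B3LYP-D3(BJ)/def2-TZVP this step's reaction energy goes from -18.9 kcal/mol to -12.4 kcal/mol: the reaction energy shifts by +6.5 kcal/mol. Among the 71 steps counted for this class, shifts run from +6.1 kcal/mol to +7.3 kcal/mol in eight cases of ten, with a median of +6.5 kcal/mol; this step, not one of those counted, lies inside that span. Given a further step of the class, add 6.5 kcal/mol to the value at B3LYP-D3(BJ)/def2-SVP, and the result estimates that step's reaction energy at B3LYP-D3(BJ)/def2-TZVP; 0.8 kcal/mol is the margin, that span's farthest reach from its median; such a margin covers the move from one level to the other and says nothing of the error left at the second. On this step -18.9 kcal/mol plus 6.5 kcal/mol gives -12.4 kcal/mol, which is the value computed at B3LYP-D3(BJ)/def2-TZVP to the tenth; the rule aside, 6.5 kcal/mol separates the value at B3LYP-D3(BJ)/def2-SVP from the value at B3LYP-D3(BJ)/def2-TZVP.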